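Start with the drawing: `c1cncc([C:6]2=[CH:1][CH2:3][N:2]=[N:5][CH2:9]2)c1>>c1cncc([C:6]([CH:1]=[CH2:3])=[CH2:9])c1.[N:5]#[N:2]`. Groups first: in the ring on the left, C3 and C9 are methylene carbons, each bonded to one nitrogen of the N2-N5 double bond, and a pyridine ring sits on C6, next to C9. The step drawn here, read from left to right, is a retro-Diels-Alder loss of dinitrogen from a 3,6-dihydropyridazine to a diene.

The ring has six atoms, in the order C6, C1, C3, N2, N5, C9. Besides the nitrogen-nitrogen double bond it holds one carbon-carbon double bond, C6-C1. C1 bears one hydrogen and stands next to C3. The pyridine ring is joined to C6 through a ring carbon with one carbon between it and the ring nitrogen.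

Two bonds break in this step: C9-N5 and C3-N2. N2-N5 rises to a triple bond, and the two nitrogens end up as dinitrogen, `N#N`. C6-C1 drops to a single bond, while C9-C6 and C1-C3 each rise to a double bond. The new molecule is the open-chain diene `[CH2:3]=[CH:1][C:6](=[CH2:9])c1cccnc1`, in which C9 and C3 are now terminal methylene carbons of the two new double bonds, and the pyridine ring stays on C6 at the branch point.

Both barriers count from the reactant at its lowest located minimum, at B3LYP-D3(BJ)/def2-SVP, with geometries and harmonic frequencies of that level, as an ideal gas at 298.15 K and 1 atm; in this class one molecule passes through the saddle point. To reach a free energy of activation the electronic barrier is corrected for zero-point energy, for thermal enthalpy and, through minus the temperature times its change, for entropy. -1.8 kcal/mol: that is the correction of this step, whose barrier is 10.0 kcal/mol in electronic energy and 8.2 kcal/mol in free energy. The entropy term alone comes to -0.1 kcal/mol: a single molecule keeps its translation and nearly all its rotation on the way to the saddle point. -1.9 kcal/mol is the median correction over 337 of the class's steps, and -2.3 kcal/mol to -1.3 kcal/mol holds four in five of them; the step told here lies inside that range. The rule to carry over: electronic barrier less 1.9 kcal/mol gives the barrier in free energy, within 0.6 kcal/mol for at least four in five counted steps. The rule's answer for this step is 8.1 kcal/mol, the calculated barrier 8.2 kcal/mol; they part by 0.1 kcal/mol: inside the margin.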